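Bonds to make in `O=[N+]([O-])c1ccc([N:7]=[N+:5]=[N-:2])cc1.C1[CH:1]=[CH:4]1>>O=[N+]([O-])c1ccc([N:7]2[N:5]=[N:2][C@H:4]3C[C@@H:1]23)cc1`: N7-C1 and N2-C4. The step drawn here, read from left to right, is a 1,3-dipolar cycloaddition of an azide to an alkene. The left-hand molecule is para-nitrophenyl azide: a benzene ring with the nitro group on one carbon and the azide chain on the carbon opposite. The chain runs N7, N5, N2, with N7 on the benzene ring, N5 in the middle and N2 as the free end. As drawn, N7-N5 and N2-N5 are both double bonds, N5 carries the plus charge and N2 the minus charge. The right-hand molecule is cyclopropene, `[CH:4]1=[CH:1]C1`, a three-membered ring of carbons. C1 and C4 are its two alkene carbons, each with one hydrogen, and the third ring atom is an unlabelled methylene carbon joined to both. No other group stands on either reacting carbon. N7 takes C1 and N2 takes C4. N7-N5 drops to a single bond. C1-C4 drops to a single bond and stays as a ring bond. N2-N5 is drawn double on both sides of the arrow. No atom leaves, and the nitro group and benzene ring are drawn unchanged. At the saddle point the reacting atoms N7, N5, N2, C4 and C1 form a ring of five atoms. New in the product is a five-membered ring fused along C1-C4 to the three-membered ring. N7 now bears the aryl group, N5 and C1, with no formal charge, and N2 bears N5 and C4. C1 and C4 are drawn as stereocentres, each with one hydrogen. On geometries from B3LYP-D3(BJ)/def2-SVP throughout: electronic energies in the gas phase, with barriers from the separated molecules. From M06-2X/def2-TZVP to ωB97M-V/def2-TZVP this step's barrier goes from 16.0 kcal/mol to 13.7 kcal/mol: by -2.3 kcal/mol. For that change the class's median is -2.4 kcal/mol over 443 steps computed alike; eight of ten lie between -2.7 kcal/mol and -1.9 kcal/mol; this step lies inside that span. The barrier at M06-2X/def2-TZVP with the class's median added came within 0.5 kcal/mol of the barrier at ωB97M-V/def2-TZVP in eight of ten or more of these steps: allow for as much on a next step of the class. On this step itself 16.0 kcal/mol with the median added gives 13.6 kcal/mol, 0.1 kcal/mol from the 13.7 kcal/mol at ωB97M-V/def2-TZVP: within that allowance.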